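`O=C(C(F)(F)F)[C:3]#[N+:5][S-:6].FC(F)(F)Oc1ccc([C:8]#[N:4])cc1`

C3-N4 and S6-C8 are the two bonds that have to be made, and their atoms stand labelled in `O=C(C(F)(F)F)[C:3]#[N+:5][S-:6].FC(F)(F)Oc1ccc([C:8]#[N:4])cc1>>O=C(C(F)(F)F)[c:3]1[n:5][s:6][c:8](-c2ccc(OC(F)(F)F)cc2)[n:4]1`.

The step drawn here, read from left to right, is a 1,3-dipolar cycloaddition of a nitrile sulfide to a nitrile.

Which molecule brings which atoms? The nitrile sulfide `O=C(C(F)(F)F)[C:3]#[N+:5][S-:6]` brings C3, N5 and S6 as a chain: C3 is triple-bonded to N5, and N5 is singly bonded to S6, with a formal positive charge on N5 and a formal negative charge on S6. The nitrile `FC(F)(F)Oc1ccc([C:8]#[N:4])cc1` brings C8 and N4, joined by a triple bond.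

What sits at the reacting atoms? C3 carries a trifluoroacetyl group, bound through its carbonyl carbon. C8 carries a benzene ring, and that ring bears a trifluoromethoxy group para to C8. S6 and N4 are the two chain ends with no substituent.

What do the new bonds close? The product `O=C(C(F)(F)F)[c:3]1[n:5][s:6][c:8](-c2ccc(OC(F)(F)F)cc2)[n:4]1` is a single molecule with no formal charges, and it holds a five-membered ring of two carbons, two nitrogens and one sulfur. The ring runs C3, N5, S6, C8, N4 and back to C3.

What has become of the triple bonds? C3-N5 and N4-C8 are triple bonds on the left and ring bonds in the product.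

The comparison is of electronic energies in the gas phase; a reaction energy is the difference between the separate, relaxed molecules of the two sides; both levels are run on one set of geometries, from B3LYP-D3(BJ)/def2-SVP. From B3LYP/def2-SVP to B3LYP-D3(BJ)/def2-SVP this step's reaction energy goes from -47.7 kcal/mol to -55.1 kcal/mol; the shift is -7.4 kcal/mol. Within the class, over 61 counted steps, the median shift is -7.0 kcal/mol, with eight of ten between -7.8 kcal/mol and -5.9 kcal/mol; this step, one of those counted, lies inside that span. Given a further step of the class, take 7.0 kcal/mol off its reaction energy at B3LYP/def2-SVP to estimate the one at B3LYP-D3(BJ)/def2-SVP, allowing 1.1 kcal/mol, as far as that span reaches from the median; the margin tells how well the one level can stand in for the other in this class, not how accurate either is. Applied to this step, the rule turns -47.7 kcal/mol into -54.7 kcal/mol (less 7.0 kcal/mol); the calculation at B3LYP-D3(BJ)/def2-SVP has -55.1 kcal/mol, a gap of 0.4 kcal/mol, inside the margin.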